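Which bonds have to change in `CC[c:5]1nc[cH:6][n:9][n:8]1.Clc1cccc([C:4]#[CH:3])c1>>CC[c:5]1nc[cH:6][c:4](-c2cccc(Cl)c2)[cH:3]1.[N:9]#[N:8]`? C5-C3 and C6-C4 form, C5-N8 and N9-C6 break. Look at the two partners in turn. The ring of `CC[c:5]1nc[cH:6][n:9][n:8]1` has six atoms, three of them nitrogen, with N8 and N9 bonded to each other and an ethyl group on C5. In `[CH:3]#[C:4]c1cccc(Cl)c1`, C3 and C4 are the two alkyne carbons: C3 carries a hydrogen and C4 carries the chlorophenyl group. What leaves? N8 and N9 depart as `N#N`. What stays? You are left with `CC[c:5]1[cH:3][c:4](-c2cccc(Cl)c2)[cH:6]cn1`, a six-membered ring with one nitrogen, built from C3, C4, C5, C6 and the two ring atoms that lie between C5 and C6.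

As drawn, from left to right, this step is a Diels-Alder reaction of a triazine or pyridazine with an alkyne in which dinitrogen leaves in the same kinetic step. From the saddle point the path followed at this level leads down to the aromatic ring and dinitrogen and passes the bicyclic adduct's geometry without stopping at a minimum.

Now you need a level of theory. The saddle point and the minima on both sides were optimised at B3LYP-D3(BJ)/def2-SVP, and each further level you meet in this case is a single point on those geometries. Keep two questions open as we go. How high is the barrier at the geometry's own level? And how far does the number differ at each of the others?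

One convention comes before any energy: the level is B3LYP-D3(BJ)/def2-SVP in the gas phase, the energies are given in electronic energy and a barrier is counted from the separated molecules, unless something else is named. For the step as drawn, the calculation gives a barrier of 19.6 kcal/mol at B3LYP-D3(BJ)/def2-SVP in the gas phase, in electronic energy, above the separated molecules. The whole reaction comes with a -97.2 kcal/mol reaction energy at B3LYP-D3(BJ)/def2-SVP in the gas phase, in electronic energy, between the separate, relaxed molecules of the two sides.

Which name do you take next? Take the one that reads closest to the geometry's own, B3LYP/6-31G(d). Here the saddle point stands at a barrier of 28.1 kcal/mol at B3LYP/6-31G(d)//B3LYP-D3(BJ)/def2-SVP in the gas phase, in electronic energy, above the separated molecules. The two sides of the reaction are separated by a -93.5 kcal/mol reaction energy at B3LYP/6-31G(d)//B3LYP-D3(BJ)/def2-SVP in the gas phase, in electronic energy, between the separate, relaxed molecules of the two sides. What is the shift? In electronic energy in the gas phase, the change from B3LYP-D3(BJ)/def2-SVP to B3LYP/6-31G(d)//B3LYP-D3(BJ)/def2-SVP raises the barrier, counted from the separated molecules, by 8.5 kcal/mol.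

Now keep the basis set of the geometry's own level and take another functional, PBE0-D3(BJ)/def2-SVP. For the same saddle point you get a barrier of 16.4 kcal/mol at PBE0-D3(BJ)/def2-SVP//B3LYP-D3(BJ)/def2-SVP in the gas phase, in electronic energy, above the separated molecules. The reaction itself carries a -98.8 kcal/mol reaction energy at PBE0-D3(BJ)/def2-SVP//B3LYP-D3(BJ)/def2-SVP in the gas phase, in electronic energy, between the separate, relaxed molecules of the two sides. And the shift? In electronic energy in the gas phase, the change from B3LYP-D3(BJ)/def2-SVP to PBE0-D3(BJ)/def2-SVP//B3LYP-D3(BJ)/def2-SVP lowers the barrier, counted from the separated molecules, by 3.2 kcal/mol.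

Two names remain, and each brings its own functional and its own basis set. With ωB97X-D/6-311+G(d,p) you have a barrier of 24.2 kcal/mol at ωB97X-D/6-311+G(d,p)//B3LYP-D3(BJ)/def2-SVP in the gas phase, in electronic energy, above the separated molecules. The reaction stands at a -98.9 kcal/mol reaction energy at ωB97X-D/6-311+G(d,p)//B3LYP-D3(BJ)/def2-SVP in the gas phase, in electronic energy, between the separate, relaxed molecules of the two sides. In electronic energy in the gas phase, the change from B3LYP-D3(BJ)/def2-SVP to ωB97X-D/6-311+G(d,p)//B3LYP-D3(BJ)/def2-SVP raises the barrier, counted from the separated molecules, by 4.6 kcal/mol.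

One name is left. What does it say of this saddle point? You read off a barrier of 23.2 kcal/mol at ωB97M-V/def2-TZVP//B3LYP-D3(BJ)/def2-SVP in the gas phase, in electronic energy, above the separated molecules. For the reaction you read off a -99.8 kcal/mol reaction energy at ωB97M-V/def2-TZVP//B3LYP-D3(BJ)/def2-SVP in the gas phase, in electronic energy, between the separate, relaxed molecules of the two sides. In electronic energy in the gas phase, the change from B3LYP-D3(BJ)/def2-SVP to ωB97M-V/def2-TZVP//B3LYP-D3(BJ)/def2-SVP raises the barrier, counted from the separated molecules, by 3.6 kcal/mol.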